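I have this rearrangement in front of me: what changes in it, and how high is its barrier?

Let us take it slowly and start from the drawing, where the groups on the reacting atoms can be read straight off: `C=[N:6][N@H+:8]([O-:5])[C:3](N)=O>>C=[N:6][NH:8][O:5][C:3](N)=O`.

In this step, as in every member of its class, a carbon-oxygen bond forms and a carbon-nitrogen bond breaks; the members are steps that start from one molecule, all from a public data set and recomputed here.

The class takes in which changing bonds share an atom and leaves out all else in a structure; in size the members go up to 10 non-hydrogen atoms.

Begin with N8, the centre of the reactant. It bears the positive formal charge and has four neighbours: one hydrogen, O5, N6 and C3. O5 bears the negative formal charge, carries no hydrogen and has N8 as its only neighbour. N6 is double-bonded to a methylene end and single-bonded to N8. C3 is the carbon of a carbamoyl group: it carries a doubly bonded oxygen and an amino group, and its remaining single bond goes to N8. The two charges cancel, which leaves the molecule neutral overall, and it has no ring. O5 and C3 are both attached to N8, and N8 alone separates them in the reactant.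

Now read across the arrow. N8-C3 breaks and C3-O5 forms, and the carbamoyl group ends up on O5. What is new in the product, `C=[N:6][NH:8][O:5][C:3](N)=O`, is the link from O5 to C3: O5 now stands between N8 and C3 and bears no formal charge, and N8, still with its hydrogen, bears none either.

In this class one molecule passes through the saddle point; level, geometries and harmonic frequencies: B3LYP-D3(BJ)/def2-SVP; an ideal gas, 298.15 K, 1 atm; barriers count from the minimum at the reactant end of the path.

A free energy of activation holds more than the electronic barrier: the changes in zero-point energy and thermal enthalpy, and the entropy change times minus the temperature.

The electronic barrier of this step, 31.0 kcal/mol, becomes 30.1 kcal/mol in free energy: the correction amounts to -0.9 kcal/mol.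

The class is counted over 137 steps: their median correction is -2.3 kcal/mol, and four in five of them fall between -3.4 kcal/mol and -0.6 kcal/mol; the step told here lies inside that range.

Taking 2.3 kcal/mol off the electronic barrier of each of these steps gave the one in free energy to within 1.7 kcal/mol in at least four cases in five: the margin to keep.

Checked on this step itself: 28.7 kcal/mol from the rule, 30.1 kcal/mol from the calculation, a distance of 1.4 kcal/mol, inside the margin.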